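A: How high is the barrier for this amide to turn over?

B: Take the drawing first. Here it is: `C1[C@@H]([C@H]([C:5]([NH:6][c:3]2[n:1]cc(s2)C)=[O:4])C)Cc2c(c(C)cc(c2C)OCCC)C1`

A: Where do the numbers come from?

B: Behind the coordinates and energies stands OrbMol v2, which is a neural network potential.

A: And what kind of step are we following?

B: The step is a turn about the bond from carbon to nitrogen of an N-aryl amide.

A: Then the axis is C5-N6. What sits on its carbon end?

B: C5 carries O4 and a methine carbon with a methyl group. That methine hangs from the saturated ring of a fused bicycle, and both the methine and its ring neighbour are stereocentres. The aromatic ring of the bicycle shares an edge with the saturated ring and carries a propoxy group and methyl groups, out at the other end of the molecule.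

A: And on the nitrogen end?

B: N6 carries H6 and C3. C3 belongs to a thiazole ring, bonded to N1 and to the ring sulfur, and that ring bears a methyl group of its own.

A: The drawing leaves the shape open. Which group begins beside the carbonyl oxygen, and which ends there?

B: At the outset C3 stands on the side of O4, and at the finish H6 does. The dihedral angle O4-C5-N6-H6 reads 69° at the top, against about 180° at the outset and about 10° at the finish. The torsion angle O4-C5-N6-C3 reads -60° at the top, against about 5° at the outset and about 175° at the finish. At the top both groups on N6 lean toward O4, one on each face of the carbonyl plane.

A: What happens to the bonds at the axis?

B: At the top C5-N6 comes to 1.46 Å; it is 1.37 Å at the outset and 1.39 Å at the finish. At the top C5-O4 reads 1.20 Å; it is 1.22 Å at the outset and 1.21 Å at the finish.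

A: Does N6 stay flat along the way?

B: The total of the bond angles around N6 moves from 360° through about 340° at the top to 358°.

A: Did anyone look for another route over the top?

B: Just one of the two paths over the top was calculated.

A: Does the thiazole ring simply ride along?

B: A turn about N6-C3 comes with the motion. At the top the tilt about N6-C3, counted from flat, comes to about 35°; it is about 5° at the outset and about 40° at the finish.

A: What stands behind these energies?

B: The potential was trained to match ωB97M-V in def2-TZVPD.

A: Then back to my opening question.

B: Gas-phase electronic energy is meant, measured from the starting minimum. The motion takes a climb of 17.8 kcal/mol to the saddle point. The path began from one initial conformer.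

A: And where does the motion end up?

B: The second minimum sits 5.2 kcal/mol above the first. The finish then faces a barrier of 12.6 kcal/mol for the way back.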